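Note to self, start with what sits on the reacting atoms in `C/[N+:7]([CH2-:10])=[CH:2]/[C:9](C)=[O:1].C[C:8]#[C:6]CO>>C[N:7]1[CH2:10][C:6](CO)=[C:8](C)[C@H:2]1[C:9](C)=[O:1]`: C2 carries one hydrogen and an acetyl group, C10 is a methylene end, C8 carries a methyl group, and C6 carries a hydroxymethyl group. As drawn, from left to right, this step is a 1,3-dipolar cycloaddition of an azomethine ylide to an alkyne. The ylide `[CH2-:10]/[N+:7](C)=[CH:2]\[C:9](C)=[O:1]` is a chain of three atoms, C2, N7 and C10: N7 in the middle bears a methyl group and the formal positive charge, with a double bond to C2 and a single bond to C10, which bears the formal negative charge. The ketone carbon of the acetyl group is C9, and its oxygen is O1. The alkyne `C[C:8]#[C:6]CO` is a neutral molecule with its triple bond between C8 and C6, and the hydroxyl group sits on the carbon next to C6. Two bonds form between the molecules, C2-C8 and C10-C6, C8-C6 drops to a double bond, and C2-N7 drops to a single bond. New in `C[C:9](=[O:1])[C@@H:2]1[C:8](C)=[C:6](CO)[CH2:10][N:7]1C` is a five-membered ring of N7, C10, C6, C8 and C2, with no formal charge left: N7 is a neutral ring nitrogen, C10 a ring methylene, C2 a stereocentre, C6 an alkene carbon bonded to C10, and C8 an alkene carbon bonded to C2. B3LYP-D3(BJ)/def2-SVP for energies, geometries and harmonic frequencies alike, ideal gases at 298.15 K and 1 atm each; in this class two molecules meet at the saddle point, and barriers count from the separated molecules. Three terms lead from the electronic barrier to the free energy of activation: zero-point energy, thermal enthalpy, and minus the temperature times the entropy, each as a change. In free energy the barrier of this step reads 17.2 kcal/mol, in electronic energy 2.2 kcal/mol: they differ by the correction, +15.0 kcal/mol. Two molecules become one unit at the saddle point, so free motion turns into vibration: the entropy term alone comes to +14.2 kcal/mol. 209 of this class's steps give a median correction of +13.2 kcal/mol; their middle four fifths span +11.9 kcal/mol to +15.4 kcal/mol; the step told here lies inside that range. The electronic barrier of a further step, raised by 13.2 kcal/mol, estimates the barrier in free energy; the margin, 2.2 kcal/mol, was enough for at least four in five counted steps. 2.2 kcal/mol plus 13.2 kcal/mol makes 15.4 kcal/mol; computed: 17.2 kcal/mol; the gap, 1.8 kcal/mol, lies inside the margin.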